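`N[C:1](=O)[C:8](N)(N)[C-:5]=[NH2+:3]`

Note to self, straight from the drawing: C8 has four single bonds, to two amino groups, to the amide carbon C1 with its carbonyl oxygen and its own amino group, and to C5. C5 has no hydrogen, carries the formal negative charge and is double-bonded to N3, which bears two hydrogens and the formal positive charge. The reaction as drawn: `N[C:1](=O)[C:8](N)(N)[C-:5]=[NH2+:3]>>N[C:1](=O)[C:5]([NH2:3])=[C:8](N)N`. The steps classed with this one are steps that start from one molecule, taken from a public data set and computed anew; they share one pattern of bonds with it: a carbon-carbon bond forms, a carbon-carbon bond breaks, a carbon-carbon single bond becomes a double bond and a carbon-nitrogen double bond becomes a single bond. The sorting looks at the changing bonds and at which of them share an atom, at nothing beyond in the molecule; the members hold up to 9 non-hydrogen atoms. The reactant is a single open-chain molecule, neutral overall, with its two formal charges on the neighbouring atoms C5 and N3. Four bonds change in this step. C1-C5 forms and C1-C8 breaks, which hands the amide group over from C8 to C5. C5-N3 drops to a single bond. C5-C8 rises to a double bond. At the transition state C1, C5 and C8 form a three-membered ring, and N3 lies outside it. The product carries no formal charges. New in it are the C1-C5 bond and the C5-C8 double bond: C5 now bears the amide group and N3 as an amino group, and C8 bears two amino groups on that double bond. The two barriers told here count from the minimum at the reactant end of the path; in this class one molecule passes through the saddle point; all at B3LYP-D3(BJ)/def2-SVP in the gas phase, the geometries and harmonic frequencies too. The energy that vibrations keep at absolute zero, the zero-point energy, differs between starting point and saddle point: that difference is added to the electronic barrier. -1.1 kcal/mol: that is the correction of this step, whose barrier is 19.7 kcal/mol in electronic energy and 18.6 kcal/mol with zero-point energy. -1.7 kcal/mol is the median correction over 114 of the class's steps, and -2.2 kcal/mol to -1.3 kcal/mol holds four in five of them; the step told here lies over that range. The rule to carry over: electronic barrier less 1.7 kcal/mol gives the barrier with zero-point energy, within 0.5 kcal/mol for at least four in five counted steps. What the median correction gives here, 18.0 kcal/mol, misses the computed 18.6 kcal/mol by 0.6 kcal/mol: outside the margin.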